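`F[C:3]1=[CH:2][C@H:1]2O[C@@H:6]1[CH:5]=[CH:9]2>>F[C:3]#[CH:2].o1[cH:1][cH:9][cH:5][cH:6]1`

`FC(F)(F)[C:3]1=[CH:2][C@H:1]2O[C@@H:6]1[CH:5]=[CH:9]2>>FC(F)(F)[C:3]#[CH:2].o1[cH:1][cH:9][cH:5][cH:6]1`

As drawn, from left to right, either reaction is a retro-Diels-Alder loss of an alkyne from a 7-oxanorbornadiene to a furan.

The single change between the two structures is the group on C3: a fluorine atom in the fluoro member, a trifluoromethyl group in the trifluoromethyl member. The remainder of the two reactants is the same. Each is a bicycle whose bridgehead carbons, C1 and C6, are joined by three bridges: the ring oxygen, the alkene carbons C2 and C3, and the alkene carbons C9 and C5. The six carbons form one six-membered ring, and the oxygen closes two five-membered rings with them. In both members the same two bonds break, C1-C2 and C6-C3, and no new bond forms between atoms that were apart. The changed group therefore stands directly on a reacting atom, one that loses a bond, while C2 next to it carries a hydrogen. C3-C2, drawn double in the reactant, ends as the triple bond of the alkyne. In the ring that keeps the oxygen, C9-C5 drops to a single bond, C1-C9 rises to a double bond and C5-C6 rises to a double bond. The products are furan, identical for both members, and an alkyne of C2 and C3 that keeps the group of its member on C3.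

The geometries come from B3LYP-D3(BJ)/def2-SVP for both levels; the two barriers have the same kind of zero: the reactant at its lowest located minimum; every barrier below is an electronic energy in the gas phase; gaps of 1.0 kcal/mol or less are left uncalled.

At M06-2X/def2-TZVP the barrier is 45.9 kcal/mol for the fluoro member and 37.3 kcal/mol for the trifluoromethyl member; between the two lies a gap of 8.6 kcal/mol, the trifluoromethyl member being the lower.

The barriers at ωB97M-V/def2-TZVP are 50.0 kcal/mol for the fluoro member and 41.0 kcal/mol for the trifluoromethyl member; the trifluoromethyl member's is the lower by 9.0 kcal/mol.

The change from M06-2X/def2-TZVP to ωB97M-V/def2-TZVP moves the fluoro member's barrier by +4.1 kcal/mol and the trifluoromethyl member's by +3.7 kcal/mol; with its sign, as the trifluoromethyl member's barrier less the fluoro member's, the gap reads -8.6 kcal/mol and then -9.0 kcal/mol: a move of 0.4 kcal/mol.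

Taking the counted pairs of the class together, 202 pairs of 157 reactions, the median size of a barrier's move is 3.9 kcal/mol, that of a gap's move 0.2 kcal/mol; 0.4 kcal/mol or less is the move of eight gaps in ten; 83 of the pairs have a gap that is called at M06-2X/def2-TZVP: at ωB97M-V/def2-TZVP the order is kept in 77 of these, turned round in none and too close to call in 6; this pair is one of those counted.

Turning to a further pair of the class, the gap at M06-2X/def2-TZVP carries over to ωB97M-V/def2-TZVP as it is, within 0.4 kcal/mol in eight cases of ten; a barrier by itself moves by 3.9 kcal/mol in the median, at least twice as far as a gap (0.2 kcal/mol); how true either level is lies outside these numbers.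

Worked on this pair: a move of 0.4 kcal/mol, within the allowance of 0.4 kcal/mol; the pair's order holds: the trifluoromethyl member has the lower barrier at M06-2X/def2-TZVP and at ωB97M-V/def2-TZVP.

How often such an estimate holds was counted on some computed cases of the class; for further cases it may hold less often.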